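`COc1cccc([N:1]2[CH2:5][C:3]2(C#N)C#N)c1`

Look at the left-hand structure with me. N1 carries an aromatic ring with a methoxy group on it. C3 carries two cyano groups, and C5 is a methylene end with nothing on it but its two hydrogens. N1 is bonded to both C3 and C5, and C3 is bonded to C5. What do you get from those bonds? A ring of three atoms.

Now put both sides next to each other: `COc1cccc([N:1]2[CH2:5][C:3]2(C#N)C#N)c1>>COc1cccc([N+:1](=[CH2:5])[C-:3](C#N)C#N)c1`. Which bonds change? C3-C5 breaks, and N1-C5 rises to a double bond. On the right you find a formal positive charge on N1 and a formal negative charge on C3, which keeps both cyano groups. As drawn, from left to right, this step is a ring opening of an aziridine to an azomethine ylide.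

So what do you want to know? How high is the barrier? From which point do you count it? What happens to the number if you keep the geometries and change the level? And what does a surrounding continuum do to it?

The level is ωB97M-V/def2-TZVP//B3LYP-D3(BJ)/def2-SVP in the gas phase and the energies are given in electronic energy, unless something else is named; a barrier is counted from the reactant at its lowest located minimum. How high is it, then? The calculation gives a barrier in electronic energy above the reactant at its lowest located minimum at ωB97M-V/def2-TZVP//B3LYP-D3(BJ)/def2-SVP in the gas phase that comes to 31.9 kcal/mol.

Where does the count begin? This step starts from one molecule, and you have two zeros to look at. The reactant at its lowest located minimum was the zero just used. The minimum at the reactant end of the path is a starting point of its own, and from there you get a barrier in electronic energy above the minimum at the reactant end of the path at ωB97M-V/def2-TZVP//B3LYP-D3(BJ)/def2-SVP in the gas phase that comes to 31.9 kcal/mol.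

Now hold the geometries and change the level. The barrier in electronic energy above the reactant at its lowest located minimum in the gas phase, always with the saddle point and the minima on both sides as optimised at B3LYP-D3(BJ)/def2-SVP, comes to 24.0 kcal/mol at B3LYP-D3(BJ)/def2-SVP, 24.5 kcal/mol at B3LYP-D3(BJ)/def2-TZVP, 32.8 kcal/mol at M06-2X/6-31G(d), 32.1 kcal/mol at M06-2X/def2-TZVP and 31.9 kcal/mol at ωB97M-V/def2-TZVP. Set each against the geometry's own level. With the larger basis of the same functional, going from B3LYP-D3(BJ)/def2-SVP to B3LYP-D3(BJ)/def2-TZVP//B3LYP-D3(BJ)/def2-SVP, in electronic energy in the gas phase, moves the barrier, counted from the reactant at its lowest located minimum, by 0.5 kcal/mol, which counts as about the same. Turn to the other functional and going from B3LYP-D3(BJ)/def2-SVP to M06-2X/6-31G(d)//B3LYP-D3(BJ)/def2-SVP, in electronic energy in the gas phase, raises the barrier, counted from the reactant at its lowest located minimum, by 8.8 kcal/mol. With its larger basis, going from B3LYP-D3(BJ)/def2-SVP to M06-2X/def2-TZVP//B3LYP-D3(BJ)/def2-SVP, in electronic energy in the gas phase, raises the barrier, counted from the reactant at its lowest located minimum, by 8.1 kcal/mol.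

And the continuum? Take one solvent, where going from the gas phase to a conductor-like polarizable continuum model of acetonitrile at B3LYP-D3(BJ)/def2-SVP, in electronic energy, lowers the barrier, counted from the reactant at its lowest located minimum, by 1.8 kcal/mol. With its second model, going from the gas phase to the SMD (solvation model based on density) continuum model of acetonitrile at B3LYP-D3(BJ)/def2-SVP, in electronic energy, lowers the barrier, counted from the reactant at its lowest located minimum, by 1.6 kcal/mol. Take the other solvent, where going from the gas phase to a conductor-like polarizable continuum model of toluene at B3LYP-D3(BJ)/def2-SVP, in electronic energy, moves the barrier, counted from the reactant at its lowest located minimum, by 0.9 kcal/mol, which counts as about the same. With its second model, going from the gas phase to the SMD (solvation model based on density) continuum model of toluene at B3LYP-D3(BJ)/def2-SVP, in electronic energy, lowers the barrier, counted from the reactant at its lowest located minimum, by 1.2 kcal/mol.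

Where does the step lead? The calculation finds a reaction energy in electronic energy between the minima at the two ends of the path at ωB97M-V/def2-TZVP//B3LYP-D3(BJ)/def2-SVP in the gas phase that comes to 6.3 kcal/mol. It also finds a reaction energy in electronic energy between the minima at the two ends of the path at B3LYP-D3(BJ)/def2-SVP in the gas phase that comes to -2.0 kcal/mol.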